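`C[S@:2](=[O:7])[S:1][CH2:5]c1ccc(Cl)cc1`

Start with the bonds that have to be made and broken, H5-O7, H5-C5 and S1-S2, and read them off this reaction: `C[S@:2](=[O:7])[S:1][CH2:5]c1ccc(Cl)cc1>>C[S:2][OH:7].Clc1ccc([CH:5]=[S:1])cc1`. As drawn, from left to right, this step is a syn elimination of a thiosulfinate over five centres, giving a thiocarbonyl compound and a sulfenic acid.

What is the reactant? It is a thiosulfinate: S2 carries a methyl group, a double bond to O7 and a single bond to S1, and it is drawn as a stereocentre. What sits on the other sulfur? S1 is joined to C5, a methylene carbon that holds H5, a second hydrogen and a benzene ring with a chlorine para to C5. Now take the changes as you read them from the drawing. H5 passes from C5 to O7: H5-C5 breaks and H5-O7 forms. S1-S2 breaks. C5-S1 rises to a double bond, and S2-O7 drops to a single bond. What are the products? The sulfenic acid is the chain of a methyl group, S2, O7 and H5. The thiocarbonyl compound has one hydrogen and the chlorinated ring on C5. At the saddle point, the reacting atoms H5, C5, S1, S2 and O7 form a ring of five atoms.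

A solvent model enters by single points alone, on the geometries optimised in the gas phase; one level serves throughout, B3LYP-D3(BJ)/def2-SVP, and the energies are electronic; the zero of every barrier is the reactant at its lowest located minimum. This step has a barrier of 15.2 kcal/mol in the gas phase and one of 15.3 kcal/mol in a conductor-like polarizable continuum model of acetonitrile, and the shift is +0.1 kcal/mol. With 89 steps of this class counted, the same change of medium shifts the barrier by +0.9 kcal/mol in the median, and by +0.1 kcal/mol to +1.5 kcal/mol in eight of ten; this step is one of the counted; it lies at the lower edge of that span. Should a further step of the class come up, add 0.9 kcal/mol to its barrier in the gas phase to estimate the one in the conductor-like model of acetonitrile, plus or minus 0.8 kcal/mol, the farthest that the span runs from its median; the margin is on the shift alone, not on how true the continuum model is; with 0.8 kcal/mol of margin on 0.9 kcal/mol, eight cases of ten share the sign of the shift, while its size runs from +0.1 kcal/mol to +1.5 kcal/mol. This step's barrier by the rule is 15.2 kcal/mol plus 0.9 kcal/mol, which is 16.1 kcal/mol; computed in the conductor-like model of acetonitrile, the barrier is 15.3 kcal/mol, so that 0.8 kcal/mol lies between the two, inside the margin; had nothing been added, only 0.1 kcal/mol would lie between the two: this step is served better without the rule. Oxidised sulfur needs a larger basis than def2-SVP. This step's gas-phase barrier is better taken from ωB97M-V/def2-TZVP, which on the same geometries gives 26.1 kcal/mol.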